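Study notes, one step. The forecaster could see the drawn structures, the bonds that change, the level and the medium. It could see no number from the calculation. The reaction it had in front of it: `Clc1c(Cl)cc2c(c1)nc([C@:5](CS(=O)(C)=O)([O:8][C:9](=[O:3])C)[CH3:6])[nH]2>>[OH:3][C:9](C)=[O:8].c1c2nc([nH]c2cc(c1Cl)Cl)[C:5](CS(C)(=O)=O)=[CH2:6]`. The drawing shows a loss of acetic acid from an acetate.

On the left, C5 carries O8 of the acetate, the methyl carbon C6, a methylene bearing the sulfonyl group, and the ring system with its two chlorines. O3 is the carbonyl oxygen on C9. On the right, the former H6 sits on O3, C9-O3 has dropped to a single bond, C9-O8 has risen to a double bond, and C5 and C6 are joined by a double bond. As drawn, O3-H6 forms, while O8-C5 and C6-H6 break.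

The forecaster pictured one cyclic transition state in which O3 should take H6 from C6 as O8-C5 should break. It reasoned that the carbon-oxygen stretch should outrun the proton transfer. It reasoned that the transition state should resemble a tight ion pair with an acetate-like fragment and carbocation character at C5. The forecaster thought a tertiary C5 should bring the barrier near the low end for such a step. The forecaster judged that the ring should donate some density to C5 and that its two chlorines should leave it electron-poor. The sulfonyl group on the methylene should destabilise positive charge at C5. A weak contact of the ring's nitrogen-bound hydrogen with the ester oxygens was thought to have little net effect. The forecaster concluded that the barrier should sit close to that of a simple tertiary acetate, with little net gain and possibly a small penalty.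

For O8-C5 the forecaster expected a heavy stretch. It reasoned that a poor cation should demand help from the proton transfer and should trim that stretch slightly. C6-H6 should be only moderately elongated, with H6 expected closer to C6 than to O3.

Now the calculation. Both energies and geometries were obtained with a neural network potential, OrbMol v2. The potential approximates ωB97M-V/def2-TZVPD. The electronic energies were corrected by a small network trained on similar steps at the potential's target DFT level. The scale is gas-phase electronic energy, from the minimum on the reactant side.

Energy comes up for the step as a whole: the calculation arrives at an activation barrier of 49.1 kcal/mol. The blind guess of 43.0 kcal/mol for the barrier proved 6.1 kcal/mol too low. Next comes a 1.2 kcal/mol reaction energy, between the two end minima, the products lying together as one complex. The barrier belongs to a single initial conformer.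

Then the bonds. The bond orders are Wiberg values, from GFN2-xTB. Around C9, the saddle point shows a C9-O3 bond order of 1.42 at the transition state and a C9-O8 bond order of 1.46. The carbon pair that ends up doubly bonded has a C5-C6 bond order of 1.34. For the three bonds on the drawn list, the same structure gives an O3-H6 bond order of 0.30, a C6-H6 bond order of 0.52 and an O8-C5 bond order of 0.22.

Lengths next, with the oxygen that receives the hydrogen: the optimised structures have O3-H6 at 1.38 Å in the transition state and O3-H6 measuring 0.99 Å at the path's end. The carbon-oxygen bond comes in with O8-C5 of length 1.44 Å at the start of the path and O8-C5 measuring 2.13 Å at the transition state. The forecast of 2.30 Å for O8-C5 turned out 0.17 Å too long. On the carbon that gives up the hydrogen, the computed values are C6-H6 measuring 1.09 Å at the reactant end and C6-H6 measuring 1.26 Å in the transition state. The guess of 1.28 Å for C6-H6 came out 0.02 Å too long. Zero-point energy is left out of the electronic energies, while a hydrogen moves in this step. A hydrogen bond that is not drawn joins the former H6 to a ring nitrogen at the end.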